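Before you look at any result, sit where the forecaster sat. It could see the structures, the bonds that change, the level and the medium; it could see no number of the calculation. The drawing it worked from is this: `CC(=O)[CH:2]=[N+:3]=[N-:8].COC(OC)[C:4](C)=[CH2:5]>>COC(OC)[C@@:4]1(C)[C@@H:2](C(C)=O)[N:3]=[N:8][CH2:5]1`. As drawn, from left to right, this step is a 1,3-dipolar cycloaddition of a diazo compound to an alkene. Partner A is `CC(=O)[CH:2]=[N+:3]=[N-:8]`, which bears C2, N3 and N8, and partner B is `[CH2:5]=[C:4](C)C(OC)OC`, which bears C4 and C5.

Read the drawing with me, from left to right. What is there? C2 carries the acetyl group and one hydrogen, and it is joined to N3, which is joined to the end nitrogen N8. The drawing puts a formal plus charge on N3 and a formal minus charge on N8. In partner B, C4 bears a methyl group and the carbon with the two methoxy groups, and it is double-bonded to the methylene carbon C5.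

What has to happen? Two bonds form: C2-C4 and N8-C5. C2-N3 drops to a single bond. C4-C5 drops to a single bond. The ring of the product has five atoms, namely C2, N3, N8, C5 and C4, and it holds a double bond between N3 and N8. The formal charges are gone in the product. C4 ends up with four carbon neighbours.

So how would someone with only this drawing reason? The forecaster reasoned that the acetyl group would draw electron density from the dipole and weaken the nucleophilic character of C2. It thought that partner B would bring no activating group to the meeting. The forecaster judged that C4 would be the less suited end to accept C2 because it would become quaternary. Both effects should push the barrier up. The forecaster reasoned that C2-C4 would lag at the quaternary centre, so it should stay longer than N8-C5 at the open methylene. Both partial bonds should still stand short of their final lengths. The forecaster pictured the transition state as central.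

Now open the calculation. Unless the sentence names something else, read every energy as electronic energy at ωB97M-V/def2-TZVP on geometries from B3LYP-D3(BJ)/def2-SVP in the gas phase and every barrier as measured from the separated molecules. How high is the climb? The calculation gives a barrier of 17.2 kcal/mol at ωB97M-V/def2-TZVP//B3LYP-D3(BJ)/def2-SVP in the gas phase, in electronic energy, above the separated molecules. The blind forecast of 24.0 kcal/mol for the barrier in electronic energy above the separated molecules at ωB97M-V/def2-TZVP//B3LYP-D3(BJ)/def2-SVP in the gas phase proved 6.8 kcal/mol too high.

And where does the step end? The two molecules close the ring with a reaction energy of -33.4 kcal/mol at ωB97M-V/def2-TZVP//B3LYP-D3(BJ)/def2-SVP in the gas phase, in electronic energy, between the separate, relaxed molecules of the two sides. Which pair of frontier orbitals lies closer? The gap from the HOMO of partner A to the LUMO of partner B at B3LYP-D3(BJ)/def2-SVP, 7.1 eV, is larger than the gap from the HOMO of partner B to the LUMO of partner A at B3LYP-D3(BJ)/def2-SVP, 4.8 eV.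

Next, look at the path itself. The optimised saddle point has a single imaginary frequency of 447i cm-1. The path runs in one stage, and along the path N8-C5 and C2-C4 change together.

Take the bond to the quaternary carbon, with C2-C4 as your first length. In the computed structure you find C2-C4 measuring 2.27 Å at the transition state. The forecast of 2.38 Å for C2-C4 proved 0.11 Å too long, which counts as a hit.

Now go to the methylene end of the alkene. There the same structure has N8-C5 measuring 2.13 Å. The forecast of 2.18 Å for N8-C5 proved 0.05 Å too long, which counts as a hit.

For scale, compare the finished ring, which has C2-C4 measuring 1.57 Å at the product end of the path and N8-C5 measuring 1.48 Å.

One more question remains, and for it you need bond orders. Charges are IAO charges and bond orders are Wiberg bond orders in the IAO basis, at B3LYP-D3(BJ)/def2-SVP. What do the bonds look like at the saddle point? The two new ones show a C2-C4 bond order of 0.34 at the transition state and an N8-C5 bond order of 0.38. Beside them stand a C2-N3 bond order of 1.22, a C4-C5 bond order of 1.50 and an N3-N8 bond order of 2.25.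

How far has each new bond come? C2-C4 stands at 36% of its change in bond order, and N8-C5 stands at 38% of its change in bond order. Across the pair, the two forming bonds have made 37% of their change in bond order on average. The blind forecast that the transition state would be central does not hold: the saddle point is early.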